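What sits at the reacting atoms, read off the drawing: `[CH:9]#[N+:2][NH-:1].CO[C@H](C)[CH:8]=[O:5]>>CO[C@H](C)[C@@H:8]1[NH:1][N:2]=[CH:9][O:5]1`. The step drawn here, read from left to right, is a 1,3-dipolar cycloaddition of a nitrile imine to a carbonyl group.

The nitrile imine is a bare chain of three atoms, C9, N2 and N1. It carries hydrogens alone: one on C9, one on N1, none on N2. C9 is triply bonded to N2, N2 has a formal plus charge and N1 a formal minus charge, and a single bond joins those two nitrogens. The other molecule is an aldehyde. Its C8 holds one hydrogen and a double bond to O5, and its remaining bond goes to a stereocentre that bears a methoxy group, a methyl group and a hydrogen. That stereocentre is next door to the reacting carbon, and it is drawn unchanged in the product.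

Two bonds form between the molecules. C9, the carbon end of the chain, joins O5 in a new C9-O5 bond. N1, the nitrogen end, joins C8 in a new N1-C8 bond. C9-N2 drops to a double bond, and O5-C8 drops to a single bond. At the saddle point the reacting atoms form a ring of five atoms.

New in the product is a neutral ring of five atoms, O5, C8, N1, N2 and C9, with both formal charges gone. C8 is now a second stereocentre, bearing O5, N1, its hydrogen and the side chain. C9 keeps its hydrogen and holds O5 and a double bond to N2, and N1 keeps its hydrogen.

Geometries from B3LYP-D3(BJ)/def2-SVP; on them electronic energies in the gas phase, barriers from the separated molecules. At B3LYP/def2-SVP this step's barrier is 9.0 kcal/mol, at B3LYP-D3(BJ)/def2-SVP 4.1 kcal/mol: a move by -4.9 kcal/mol. Among the 35 steps of its class computed alike the median move is -6.5 kcal/mol; between -8.2 kcal/mol and -4.3 kcal/mol lie eight of ten: this step lies inside that span. In eight of ten or more of these steps the class's median, added to the barrier at B3LYP/def2-SVP, gave the barrier at B3LYP-D3(BJ)/def2-SVP to within 2.2 kcal/mol: on a next step of the class computed alike allow for that much. On this step itself 9.0 kcal/mol with the median added gives 2.5 kcal/mol, 1.6 kcal/mol from the 4.1 kcal/mol at B3LYP-D3(BJ)/def2-SVP: within that allowance; without the median added the miss is 4.9 kcal/mol; this step is one of the 35 steps counted.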